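In `FC(F)[CH2:8][OH:5].FC(F)C[CH:9]=[O:4]>>FC(F)[CH:8]=[O:5].FC(F)C[CH2:9][OH:4]`, the left-hand molecule has two carbons: C8 carries a difluoromethyl group, the hydroxyl oxygen O5 with its hydrogen H5, and the hydrogen H8. Its partner has three carbons: the carbonyl carbon C9 is double-bonded to O4 and stands one methylene group away from a difluoromethyl group. As drawn, from left to right, this step is an uncatalysed transfer of two hydrogens from an alcohol to a carbonyl group. The drawing fixes the bonds that must change. H8-C8 breaks and H8-C9 forms, while O5-H5 breaks and H5-O4 forms, so two bonds form and two break. C8-O5 rises to a double bond, and C9-O4 drops to a single bond. Each molecule keeps its carbon skeleton and both of its fluorines, and every carbon-carbon and carbon-fluorine bond stays as drawn.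

The saddle point and the minima on both sides were optimised at B3LYP-D3(BJ)/def2-SVP, and every other level is a single point on those geometries. How high is the barrier of this step at each level, and by how much does its number differ from one level to another? What is the reaction energy at each of them? The setting, unless another is named: electronic energy, B3LYP-D3(BJ)/def2-SVP, the gas phase, with a barrier measured from the separated molecules.

Three single points stand beside the geometry's own level. The first carries the same name of functional with another basis set. Set against B3LYP-D3(BJ)/def2-SVP, B3LYP-D3(BJ)/6-31G(d)//B3LYP-D3(BJ)/def2-SVP raises the barrier, counted from the separated molecules, by 3.2 kcal/mol; both barriers are in electronic energy in the gas phase. The other two carry a different functional and a different basis set, and the second single point comes next. Set against B3LYP-D3(BJ)/def2-SVP, ωB97X-D/6-311+G(d,p)//B3LYP-D3(BJ)/def2-SVP raises the barrier, counted from the separated molecules, by 9.5 kcal/mol; both barriers are in electronic energy in the gas phase. The third single point remains. Set against B3LYP-D3(BJ)/def2-SVP, ωB97X-D/def2-TZVP//B3LYP-D3(BJ)/def2-SVP raises the barrier, counted from the separated molecules, by 9.5 kcal/mol; both barriers are in electronic energy in the gas phase.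

Now the barriers themselves, with the geometry's own level at the head and the single points in the same order. The barrier in electronic energy above the separated molecules in the gas phase, always with the saddle point and the minima on both sides as optimised at B3LYP-D3(BJ)/def2-SVP, comes to 20.4 kcal/mol at B3LYP-D3(BJ)/def2-SVP, 23.6 kcal/mol at B3LYP-D3(BJ)/6-31G(d), 29.9 kcal/mol at ωB97X-D/6-311+G(d,p) and 29.9 kcal/mol at ωB97X-D/def2-TZVP.

The reaction energies come in that order too. For the whole step from left to right, the geometry's own level gives a reaction energy of 5.6 kcal/mol in electronic energy between the separate, relaxed molecules of the two sides at B3LYP-D3(BJ)/def2-SVP in the gas phase. The first single point gives a reaction energy of 5.2 kcal/mol in electronic energy between the separate, relaxed molecules of the two sides at B3LYP-D3(BJ)/6-31G(d)//B3LYP-D3(BJ)/def2-SVP in the gas phase. The remaining two give a reaction energy of 6.1 kcal/mol in electronic energy between the separate, relaxed molecules of the two sides at ωB97X-D/6-311+G(d,p)//B3LYP-D3(BJ)/def2-SVP in the gas phase and a reaction energy of 6.2 kcal/mol in electronic energy between the separate, relaxed molecules of the two sides at ωB97X-D/def2-TZVP//B3LYP-D3(BJ)/def2-SVP in the gas phase.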